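Exam question: in the step `CC(C)(C)OC(=O)[c:7]1[n:6][n:11][cH:3][n:5][n:2]1.[CH:8]#[CH:4]>>CC(C)(C)OC(=O)[C@@:7]12[N:6]=[N:11][C@@H:3]([N:5]=[N:2]1)[CH:4]=[CH:8]2`, which bonds change, where does the transition state lie, and how high is the barrier?

C7 carries the tert-butyl ester group and stands between the ring nitrogens N2 and N6. C3, on the opposite side of the six-membered ring, carries a hydrogen and stands between N5 and N11. The partner, `[CH:8]#[CH:4]`, has one hydrogen on each of its carbons, C8 and C4, and no other group. Two bonds form: C7-C8 and C3-C4. In the drawn adduct, C7 and C3 are joined by three bridges: C8-C4, which is drawn as a double bond there, and the two nitrogen bridges. N2-N5 and N6-N11 rise to double bonds, while C7-N2, C7-N6, N5-C3 and N11-C3 drop to single bonds.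

The step drawn here, read from left to right, is a Diels-Alder reaction of an azine with an alkyne.

The forecaster reasoned that the ester group should lower the accepting orbital of an already electron-poor ring. The forecaster thought acetylene a poor partner for this ring, with its stiff triple bond and no donor groups. It reasoned that C7 should have the larger coefficient in the accepting orbital (a mistake, since a π acceptor such as the ester normally puts the larger one on the far carbon, here C3), and from this premise that C7-C8 should run ahead of C3-C4. The forecaster expected a single stage with no intermediate, since the symmetric alkyne should keep the asymmetry small. The forecaster concluded that the transition state should be early, since the forming bonds should still be long there and the ring only partly disrupted.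

Now to the path. Energies are given in electronic energy at B3LYP-D3(BJ)/def2-SVP in the gas phase and a barrier is counted from the complex of the two partners, unless something else is named, and the bond orders are of Wiberg's kind, in the IAO basis.

The bonds to watch are C7-C8 and C3-C4: the point at 26% of the stretch of the path in which the bonds change has an electronic energy at B3LYP-D3(BJ)/def2-SVP in the gas phase of 14.0 kcal/mol above the complex of the two partners, with 2.36 Å for C7-C8 (bond order 0.16), 2.36 Å for C3-C4 (0.16).

Where does the transition state lie? The transition state lies at 42% of the stretch of the path in which the bonds change. The blind forecast that the transition state would be early holds: judged by how far the bond changes have come at the transition state, 30% on average (under 40% early, over 60% late), the transition state is early; the per cent of the stretch says where it lies on the way, which is another measure.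

How high is the barrier? The calculation gives a barrier of 19.3 kcal/mol at ωB97M-V/def2-TZVP//B3LYP-D3(BJ)/def2-SVP in the gas phase, in electronic energy, above the complex of the two partners, and a barrier of 16.8 kcal/mol at B3LYP-D3(BJ)/def2-SVP in the gas phase, in electronic energy, above the complex of the two partners. The blind forecast of 21.0 kcal/mol for the barrier in electronic energy above the complex of the two partners at B3LYP-D3(BJ)/def2-SVP in the gas phase proved 4.2 kcal/mol too high.

Do the two new bonds change together or one after the other? C7-C8 reaches half of its change at 57% of the stretch of the path in which the bonds change, and C3-C4 reaches half of its change at 55% of that stretch. The blind forecast that C7-C8 would change before C3-C4 along the path stays open: the calculation does not settle it.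

On the shape of the path, the forecast that the path would run in one stage holds: the path runs in one stage.

Beyond the saddle point, C7-C8 and C3-C4 are the bonds to read: the point at 77% of the stretch of the path in which the bonds change has an electronic energy at B3LYP-D3(BJ)/def2-SVP in the gas phase of 10.0 kcal/mol below the complex of the two partners, with 1.81 Å for C7-C8 (bond order 0.79), 1.77 Å for C3-C4 (0.82).

The point at 77% of that stretch is not the path's end: its energy stands 30.0 kcal/mol above the minimum at the product end of the path. The step has a -40.0 kcal/mol reaction energy at B3LYP-D3(BJ)/def2-SVP in the gas phase, in electronic energy, between the minima at the two ends of the path.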